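Shown `C[C:3]#[N+:7][CH2-:5].COc1ccccc1[C:6]#[C:8]C>>COc1ccccc1[C:6]1=[C:8](C)[CH2:5][N:7]=[C:3]1C`, a forecaster would first see a linear dipole meeting a triple bond. The step drawn here, read from left to right, is a 1,3-dipolar cycloaddition of a nitrile ylide to an alkyne. Partner A is `[CH2-:5][N+:7]#[C:3]C`, which bears C3, C5 and N7, and partner B is `C[C:8]#[C:6]c1ccccc1OC`, which bears C6 and C8. The product as drawn holds a five-membered ring with one nitrogen in it. Two bonds form, C3-C6 and C5-C8, and C6-C8 drops to a double bond, as does C3-N7. The aryl ring with its methoxy group stands on C6, while C8 and C3 each bear a methyl group.

The forecaster reasoned, probably mistakenly, that the methylene carbon C5 would act as the nucleophilic terminus of the dipole, and that the nitrilium carbon C3 would act as the electrophilic one; in a simple nitrile ylide the nitrilium carbon is usually the nucleophilic end. The forecaster assumed that the main orbital interaction would run from the occupied orbital of partner A to the empty orbital of partner B. The forecaster pictured that occupied orbital with its largest lobe on C5, though that lobe probably lies on C3. The empty orbital of partner B was thought to have its larger lobe on the carbon remote from the aryl ring. From this pairing the forecaster inferred that C5-C8 would run ahead of C3-C6 at the transition state. The forecaster concluded that C5-C8 should be clearly the shorter of the two forming bonds, and that C3-C6 should stay long. The forecaster judged the dipole reactive and the alkyne not strongly activated; it reasoned from there to its figure for the barrier above the complex. The forecaster argued that forming two sigma bonds should make the step strongly exergonic, and it concluded that the transition state should lie early.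

The calculation starts from the separate partners. Partner A has the HOMO of partner A at -5.3 eV at B3LYP-D3(BJ)/def2-SVP and the LUMO of partner A at -0.1 eV at B3LYP-D3(BJ)/def2-SVP. Partner B has the HOMO of partner B at -5.8 eV at B3LYP-D3(BJ)/def2-SVP and the LUMO of partner B at -0.8 eV at B3LYP-D3(BJ)/def2-SVP. The gap from the HOMO of partner B to the LUMO of partner A at B3LYP-D3(BJ)/def2-SVP, 5.6 eV, is larger than the gap from the HOMO of partner A to the LUMO of partner B at B3LYP-D3(BJ)/def2-SVP, 4.6 eV.

Between the two ends of the path stands a saddle point with a single imaginary frequency of 321i cm-1, and the path has a single stage. How high does it stand? Unless something else is named, an energy here is a free energy (harmonic, 1 atm) at ωB97M-V/def2-TZVP on geometries from B3LYP-D3(BJ)/def2-SVP in the gas phase, and a barrier is counted from the complex of the two partners. The calculation gives a 16.4 kcal/mol barrier in free energy (harmonic, 1 atm) above the complex of the two partners at ωB97M-V/def2-TZVP//B3LYP-D3(BJ)/def2-SVP in the gas phase. The blind forecast of 15.0 kcal/mol for the barrier in free energy (harmonic, 1 atm) above the complex of the two partners at ωB97M-V/def2-TZVP//B3LYP-D3(BJ)/def2-SVP in the gas phase came out 1.4 kcal/mol too low, which counts as a hit. The other end of the path is the product, with a reaction energy in free energy (harmonic, 1 atm) between the minima at the two ends of the path at ωB97M-V/def2-TZVP//B3LYP-D3(BJ)/def2-SVP in the gas phase that comes to -81.4 kcal/mol.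

The geometry of the saddle point comes next. The optimised structure has C3-C6 at 2.48 Å at the transition state. The forecast of 2.50 Å for C3-C6 came out 0.02 Å too long, which counts as a hit. The second forming bond appears in the same structure with C5-C8 at 2.47 Å. The forecast of 2.20 Å for C5-C8 came out 0.27 Å too short. C3-C6 at the transition state, 2.48 Å, and C5-C8, 2.47 Å, are about the same. The ring of the product carries C3-C6 at 1.49 Å at the product end of the path and C5-C8 at 1.51 Å. Motion along the imaginary mode adds a further view of these two bonds: of the stretching of the two forming bonds in the imaginary mode, C3-C6 makes up 28%, and of the stretching of the two forming bonds in the imaginary mode, C5-C8 makes up 72%.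

Distances alone leave open how much bonding is present at the saddle point, and how much charge has moved. Charges are IAO charges and bond orders are Wiberg bond orders in the IAO basis, at B3LYP-D3(BJ)/def2-SVP. The partners exchange charge on the way up: partner A has given up 0.14 e of charge at the transition state, and partner B has taken up 0.14 e of charge at the transition state. Atom by atom, the nitrilium end of partner A shows a charge of -0.05 e on C3 at the reactant end of the path beside a charge of 0.08 e on C3 at the transition state. Its methylene end shows a charge of -0.31 e on C5 at the reactant end of the path beside a charge of -0.28 e on C5 at the transition state.

The bonds themselves can now be read in the same terms. The saddle point carries a C3-C6 bond order of 0.16 and a C5-C8 bond order of 0.21. The bond order of C3-C6 at the transition state, 0.16, and that of C5-C8, 0.21, are about the same. The framework of the partners appears in a C6-C8 bond order of 2.52 at the transition state and a C5-N7 bond order of 1.42. Set against the whole path, C3-C6 stands at 16% of its change in bond order, and C5-C8 stands at 21% of its change in bond order. The two forming bonds have made 18% of their change in bond order on average. The blind forecast that the transition state would be early holds: this is an early transition state.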